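`CO[B:7](OC)[CH2:4]/[CH:8]=[CH:9]/Cl.FC[CH:6]=[O:1]`

Two bonds have to be made, C9-C6 and B7-O1, and one has to be broken, C4-B7, in the reaction `CO[B:7](OC)[CH2:4]/[CH:8]=[CH:9]/Cl.FC[CH:6]=[O:1]>>CO[B:7](OC)[O:1][C@H:6](CF)[C@@H:9](Cl)[CH:8]=[CH2:4]`. As drawn, from left to right, this step is an allylboration of an aldehyde. The boron partner carries two methoxy groups on B7 beside the methylene carbon C4, and C4 is joined to the alkene carbon C8, whose double-bond partner C9 bears a chlorine atom trans to C4. The aldehyde partner has its carbonyl group at C6 and O1, with a hydrogen atom and a fluoromethyl group on C6. O1-C6 drops to a single bond, C9-C8 drops to a single bond, and C8-C4 rises to a double bond. At the saddle point the reacting atoms form a ring of six atoms, in a boat. In the product B7 bears three oxygen atoms, C6 bears O1, and C9, now bonded to C6, bears the chlorine atom and a terminal alkene with C4 as its methylene end; C6 and C9 are new stereocentres. Gas phase, electronic energies, barriers from the separated molecules; the geometries come from B3LYP-D3(BJ)/def2-SVP. -9.3 kcal/mol: by so much this step's barrier moves from B3LYP/def2-SVP, 14.6 kcal/mol, to B3LYP-D3(BJ)/def2-SVP, 5.3 kcal/mol. That move has a median of -9.2 kcal/mol in its class (56 steps computed alike) and runs from -10.1 kcal/mol to -7.9 kcal/mol in eight of ten: this step lies inside that span. Take the barrier at B3LYP/def2-SVP of a next step computed alike and add the median of its class; the barrier at B3LYP-D3(BJ)/def2-SVP should lie within 1.3 kcal/mol of that: eight of ten or more of the counted steps lay inside. Left as it stands, this step's 14.6 kcal/mol at B3LYP/def2-SVP lies 9.3 kcal/mol from its barrier at B3LYP-D3(BJ)/def2-SVP; adding the median gives 5.4 kcal/mol and leaves 0.1 kcal/mol: within the allowance. This step is one of the 56 steps counted. With the geometries unchanged, a better level, ωB97M-V/def2-TZVP, gives this step a barrier of 13.3 kcal/mol.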